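Start at the reactant end of the path, with nothing yet changed: two separate molecules, every bond as drawn. The reaction, with its reacting atoms numbered, is `COc1ccc([N:1]=[N+:3]=[N-:9])cc1.C/[CH:2]=[CH:4]/C=O>>COc1ccc([N:1]2[N:3]=[N:9][C@@H:4](C=O)[C@@H:2]2C)cc1`. One partner is an aryl azide, `COc1ccc(N=[N+]=[N-])cc1`: a benzene ring with a methoxy group para to a chain of three nitrogens. The other is `C/C=C/C=O`, a four-carbon aldehyde with a carbon-carbon double bond right next to the carbonyl.

The step drawn here, read from left to right, is a 1,3-dipolar cycloaddition of an azide to an alkene.

Now I go through the atoms the way I read any drawing of a new substrate pair. In the azide, N1 carries the aryl ring and is joined to N3, the central nitrogen, which has the formal plus charge. N9, the terminal nitrogen, has the formal minus charge and carries no substituent. The methoxy group stands on no reacting atom: it sits on the ring, para to the carbon bonded to N1. In the aldehyde, C2 and C4 are the two carbons of the double bond, each with one hydrogen. C2 bears the methyl group. C4 bears the formyl group, so the carbonyl sits directly next to a reacting atom. The methyl and formyl groups stand trans across C2-C4 as drawn.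

Two bonds form. N1-C2 is a new bond, joining the nitrogen that carries the aryl ring to the carbon that carries the methyl group. N9-C4 is a new bond, joining the terminal nitrogen to the carbon that carries the formyl group. Nothing leaves: the product holds every atom of both partners. N1-N3 drops to a single bond, and C2-C4 drops to a single bond. N3-N9 is drawn double in the azide and double in the product.

The formal charges are gone in the product, `COc1ccc([N:1]2[N:3]=[N:9][C@@H:4](C=O)[C@@H:2]2C)cc1`. It is a five-membered ring running N1, N3, N9, C4, C2 and back to N1, with the aryl group on N1, the formyl group on C4 and the methyl group on C2. Both ring carbons are drawn as stereocentres, each still with its hydrogen.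

At B3LYP-D3(BJ)/def2-SVP in the gas phase: electronic energies, counted from the complex of the two partners; a bond's progress is the share made of its change in Wiberg bond order between the path's two ends.

The step has a barrier of 18.1 kcal/mol and a reaction energy of -13.2 kcal/mol.

The saddle point has N1-C2 at 1.99 Å (bond order 0.42) and N9-C4 at 2.25 Å (bond order 0.31).

There the two forming bonds have come 38% of their way on the mean; in its class, 434 steps computed alike, the median is 35% and eight of ten lie between 26% and 39%: this step lies at the upper edge of that span, within a point of its end.

Of these steps the half with a reaction energy of -21.0 kcal/mol or under has its saddle points at a median of 34%, the other half at 37%: in this class the bonds have come less far at the saddle points of the more downhill steps; this step is of the less downhill half.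

Three classes computed alike, in the order of their median reaction energies, each with that median and with the median of how far the bonds have come at its saddle points: 67 steps of the kind an allylboration of an aldehyde: -36.4 kcal/mol, 38%; this step's own class, 434 steps: -21.0 kcal/mol, 35%; 58 steps of the kind a 1,5-electrocyclisation of a vinyldiazo compound to a 3H-pyrazole: -2.4 kcal/mol, 41%.

On a next step of this step's class allow for 9 points to either side of the class's median: eight of ten or more of its steps lie within that; less far the more downhill that next step is. At the more reliable ωB97M-V/def2-TZVP the median reaction energy for the 1,5-electrocyclisation of a vinyldiazo compound to a 3H-pyrazole would be about -9 kcal/mol in place of -2.4 kcal/mol.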